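`C[Si](C)(C)[C:3]1=[CH:10][CH2:1][CH:7]=[CH:6][CH2:11]1`

H1-C1 has to break, C11-H11 has to break, and H1-H11 has to form. In `C[Si](C)(C)[C:3]1=[CH:10][CH2:1][CH:7]=[CH:6][CH2:11]1` the six-membered ring has one double bond between C3 and C10 and another between C6 and C7, and the trimethylsilyl group stands on C3. C1 and C11 each carry two hydrogens, and they are separated by C10 and C3 along one path round the ring and by C7 and C6 along the other. One hydrogen from each of these two carbons leaves as `[H][H]`, and what remains is `C[Si](C)(C)c1ccccc1`, with a benzene ring.

What has to be known before the height of this saddle point means anything? Which kind of energy is quoted, from which zero, and at which level of theory? How far does the number move when one of these choices is changed?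

The convention comes before any figure: barriers are counted from the reactant at its lowest located minimum; unless something else is named they are given in electronic energy, in the gas phase, at ωB97M-V/def2-TZVP//B3LYP-D3(BJ)/def2-SVP. On those terms the step carries a barrier of 48.0 kcal/mol in electronic energy above the reactant at its lowest located minimum at ωB97M-V/def2-TZVP//B3LYP-D3(BJ)/def2-SVP in the gas phase.

Electronic energy leaves the vibrations out. What does the zero-point energy do to the figure? With that term included, the step has a barrier of 43.6 kcal/mol in electronic energy with zero-point energy above the reactant at its lowest located minimum at ωB97M-V/def2-TZVP//B3LYP-D3(BJ)/def2-SVP in the gas phase. And once the thermal terms come in? The enthalpy gives a barrier of 43.0 kcal/mol in enthalpy above the reactant at its lowest located minimum at ωB97M-V/def2-TZVP//B3LYP-D3(BJ)/def2-SVP in the gas phase. The next kind to ask about is free energy, where the calculation has a barrier of 44.1 kcal/mol in free energy (harmonic, 1 atm) above the reactant at its lowest located minimum at ωB97M-V/def2-TZVP//B3LYP-D3(BJ)/def2-SVP in the gas phase.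

That figure treats every mode as harmonic. What happens when the low modes are handled differently? Handled after Grimme, they leave a barrier of 44.1 kcal/mol in free energy (low modes after Grimme, 1 atm) above the reactant at its lowest located minimum at ωB97M-V/def2-TZVP//B3LYP-D3(BJ)/def2-SVP in the gas phase. The standard state of a free energy for a dissolved species is the reference concentration to which that free energy is referred. Does that reference change the number here? Referred to a concentration, the step has a barrier of 44.1 kcal/mol in free energy (harmonic, 1 M) above the reactant at its lowest located minimum at ωB97M-V/def2-TZVP//B3LYP-D3(BJ)/def2-SVP in the gas phase. With the Grimme treatment as well, the calculation arrives at a barrier of 44.1 kcal/mol in free energy (low modes after Grimme, 1 M) above the reactant at its lowest located minimum at ωB97M-V/def2-TZVP//B3LYP-D3(BJ)/def2-SVP in the gas phase. That correction can also be read at the level that supplied the geometries: going from electronic energy to free energy (low modes after Grimme, 1 M) at B3LYP-D3(BJ)/def2-SVP in the gas phase lowers the barrier, counted from the reactant at its lowest located minimum, by 4.0 kcal/mol.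

All of this has leaned on one level of theory. What do other levels give on the same structures? The barrier in electronic energy above the reactant at its lowest located minimum in the gas phase, always with the saddle point and the minima on both sides as optimised at B3LYP-D3(BJ)/def2-SVP, comes to 44.7 kcal/mol at B3LYP-D3(BJ)/def2-SVP, 50.1 kcal/mol at M06-2X/6-31G(d), 44.7 kcal/mol at PBE0-D3(BJ)/def2-SVP and 48.0 kcal/mol at ωB97M-V/def2-TZVP. Two of them can be set beside the level that supplied the geometries. Set against B3LYP-D3(BJ)/def2-SVP, M06-2X/6-31G(d)//B3LYP-D3(BJ)/def2-SVP raises the barrier, counted from the reactant at its lowest located minimum, by 5.4 kcal/mol, both in electronic energy in the gas phase. Set against B3LYP-D3(BJ)/def2-SVP, PBE0-D3(BJ)/def2-SVP//B3LYP-D3(BJ)/def2-SVP moves the barrier, counted from the reactant at its lowest located minimum, by 0.0 kcal/mol, which counts as about the same, both in electronic energy in the gas phase.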